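`CCC(=O)/[CH:9]=[CH:2]/[CH2:7][O:8][CH:1]=[CH2:5]`

Two bonds define this step: C5-C9 forms and O8-C7 breaks. The starting material, `CCC(=O)/[CH:9]=[CH:2]/[CH2:7][O:8][CH:1]=[CH2:5]`, carries a vinyl ether unit, C5 and C1 joined by a double bond with O8 on C1, and O8 is linked through the methylene C7 to the alkene carbons C2 and C9, the second of which bears the propanoyl group. In the same step C1-O8 rises to a double bond and C7-C2 rises to a double bond, while C5-C1 drops to a single bond and C2-C9 drops to a single bond. The outcome is `CCC(=O)[C@@H:9]([CH2:5][CH:1]=[O:8])[CH:2]=[CH2:7]`, an aldehyde with a terminal vinyl group, in which C9 has become a stereocentre. At the saddle point the reacting atoms form a ring of six atoms, and the optimised structure is of the boat type, with the propanoyl carbonyl group s-cis to the C2-C9 bond. All stationary points were located at B3LYP-D3(BJ)/def2-SVP in the gas phase; each further level enters as a single point on these structures.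

How high is the barrier of this rearrangement, how much energy is released, and how far does either number depend on the level chosen? A convention is needed before any energy is quoted: barriers are counted from the reactant at its lowest located minimum; unless something else is named they are given in electronic energy, in the gas phase, at B3LYP-D3(BJ)/def2-SVP. For the barrier, the calculation gives the following set: with the saddle point and the minima on both sides kept as optimised at B3LYP-D3(BJ)/def2-SVP, the barrier in electronic energy above the reactant at its lowest located minimum in the gas phase comes to 32.7 kcal/mol at B3LYP-D3(BJ)/def2-SVP, 30.9 kcal/mol at B3LYP-D3(BJ)/6-31G(d), 39.4 kcal/mol at ωB97M-V/def2-TZVP and 39.1 kcal/mol at ωB97X-D/def2-TZVP.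

The levels can now be taken in turn, beginning with the geometry's own, which yields a reaction energy of -15.0 kcal/mol in electronic energy between the separate, relaxed molecules of the two sides at B3LYP-D3(BJ)/def2-SVP in the gas phase. With the other basis set, set against B3LYP-D3(BJ)/def2-SVP, B3LYP-D3(BJ)/6-31G(d)//B3LYP-D3(BJ)/def2-SVP lowers the barrier, counted from the reactant at its lowest located minimum, by 1.9 kcal/mol, both in electronic energy in the gas phase. For the product side this level returns a reaction energy of -15.8 kcal/mol in electronic energy between the separate, relaxed molecules of the two sides at B3LYP-D3(BJ)/6-31G(d)//B3LYP-D3(BJ)/def2-SVP in the gas phase.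

The two remaining levels share a basis set. For one of them, set against B3LYP-D3(BJ)/def2-SVP, ωB97X-D/def2-TZVP//B3LYP-D3(BJ)/def2-SVP raises the barrier, counted from the reactant at its lowest located minimum, by 6.4 kcal/mol, both in electronic energy in the gas phase. Its companion value is a reaction energy of -16.7 kcal/mol in electronic energy between the separate, relaxed molecules of the two sides at ωB97X-D/def2-TZVP//B3LYP-D3(BJ)/def2-SVP in the gas phase. For the other, set against B3LYP-D3(BJ)/def2-SVP, ωB97M-V/def2-TZVP//B3LYP-D3(BJ)/def2-SVP raises the barrier, counted from the reactant at its lowest located minimum, by 6.7 kcal/mol, both in electronic energy in the gas phase. The series closes with a reaction energy of -16.9 kcal/mol in electronic energy between the separate, relaxed molecules of the two sides at ωB97M-V/def2-TZVP//B3LYP-D3(BJ)/def2-SVP in the gas phase.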